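The bonds to be made and broken are read from the step as drawn, `C[S:5](C)=O.N#Cc1cccc([C:4](=[O:1])[O:2][OH:3])c1>>C[S:5](C)(=O)=[O:3].N#Cc1cccc([C:4]([OH:1])=[O:2])c1`. The step drawn here, read from left to right, is an oxidation of a sulfoxide to a sulfone by a peracid. On sulfur, S5-O3 forms, and S5 ends with two oxygen atoms doubly bonded to it. In the peracid, O3-O2 breaks and O3-H3 breaks, while H3-O1 forms. The hydrogen H3 starts on O3, the oxygen that passes to sulfur, and ends on O1, the carbonyl oxygen of the peracid. C4-O1 drops to a single bond and O2-C4 rises to a double bond, so the two oxygen atoms on C4 exchange their roles in the carboxylic acid. The cyano group and the two methyl groups on sulfur take no part in any of these drawn bond changes.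

The saddle point and the minima on both sides were optimised at B3LYP-D3(BJ)/def2-SVP in gas phase, and each other level named here is a single point on those geometries. How high does this saddle point stand above the two separated molecules at each level? What energy separates the two sides of the step? How far apart do the levels place these numbers?

Barriers are counted from the separated molecules; unless something else is named they are given in electronic energy, in the gas phase, at B3LYP-D3(BJ)/def2-SVP. The calculation assigns this step a barrier in electronic energy above the separated molecules at B3LYP-D3(BJ)/def2-SVP in the gas phase that comes to 3.7 kcal/mol. A single point on the same saddle point yields a barrier in electronic energy above the separated molecules at B3LYP/def2-SVP//B3LYP-D3(BJ)/def2-SVP in the gas phase that comes to 7.0 kcal/mol. With a different functional and a different basis set, the step carries a barrier in electronic energy above the separated molecules at ωB97M-V/def2-TZVP//B3LYP-D3(BJ)/def2-SVP in the gas phase that comes to 14.7 kcal/mol.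

Now the two sides of the step: sulfone and carboxylic acid against sulfoxide and peracid. The optimised minima have a reaction energy of -55.3 kcal/mol in electronic energy between the separate, relaxed molecules of the two sides at B3LYP-D3(BJ)/def2-SVP in the gas phase. The single points on those minima yield a reaction energy of -54.5 kcal/mol in electronic energy between the separate, relaxed molecules of the two sides at B3LYP/def2-SVP//B3LYP-D3(BJ)/def2-SVP in the gas phase. The remaining level assigns a reaction energy of -73.1 kcal/mol in electronic energy between the separate, relaxed molecules of the two sides at ωB97M-V/def2-TZVP//B3LYP-D3(BJ)/def2-SVP in the gas phase.

What separates each single-point barrier from the barrier at the level of the optimisation? In electronic energy in the gas phase, the change from B3LYP-D3(BJ)/def2-SVP to B3LYP/def2-SVP//B3LYP-D3(BJ)/def2-SVP raises the barrier, counted from the separated molecules, by 3.3 kcal/mol. For the remaining level, in electronic energy in the gas phase, the change from B3LYP-D3(BJ)/def2-SVP to ωB97M-V/def2-TZVP//B3LYP-D3(BJ)/def2-SVP raises the barrier, counted from the separated molecules, by 11.0 kcal/mol.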